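Two bonds have to be made in `O=[C:8]=[C:6](F)F.FC(F)[C:4]#[CH:9]>>O=[C:8]1[C:6](F)(F)[CH:9]=[C:4]1C(F)F`: C6-C9 and C8-C4. Now look at what else changes in the drawing. C6-C8 drops to a single bond, and C4-C9, drawn triple in `C#CC(F)F`, is drawn double in `O=C1C(C(F)F)=CC1(F)F`. That product holds a four-membered ring, with the carbonyl carbon as one of its corners. The step drawn here, read from left to right, is a [2+2] cycloaddition of a ketene with an alkyne to a cyclobutenone.

So what do you want to know about this step? How high is its barrier? And how does that number move when you change the kind of energy, the level or the medium? Let us fix our ground first. Unless something else is named, an energy here is an electronic energy at ωB97M-V/def2-TZVP on geometries from B3LYP-D3(BJ)/def2-SVP in the gas phase and a barrier is counted from the separated molecules. On that ground, the saddle point carries a barrier of 10.8 kcal/mol in electronic energy above the separated molecules at ωB97M-V/def2-TZVP//B3LYP-D3(BJ)/def2-SVP in the gas phase.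

Now add the zero-point energy, and the calculation arrives at a barrier of 11.1 kcal/mol in electronic energy with zero-point energy above the separated molecules at ωB97M-V/def2-TZVP//B3LYP-D3(BJ)/def2-SVP in the gas phase. Put as a shift, the barrier, counted from the separated molecules, moves by 0.3 kcal/mol when electronic energy with zero-point energy takes the place of electronic energy at B3LYP-D3(BJ)/def2-SVP in the gas phase: the two values count as about the same. What about enthalpy? The step shows a barrier of 10.8 kcal/mol in enthalpy above the separated molecules at ωB97M-V/def2-TZVP//B3LYP-D3(BJ)/def2-SVP in the gas phase.

The free energy of activation is the free-energy difference between the saddle point and the starting molecules, the quantity that enters the rate constant of the step. Take the harmonic treatment first, and you read a barrier of 22.5 kcal/mol in free energy (harmonic, 1 atm) above the separated molecules at ωB97M-V/def2-TZVP//B3LYP-D3(BJ)/def2-SVP in the gas phase. As a shift, the barrier, counted from the separated molecules, rises by 11.7 kcal/mol when free energy (harmonic, 1 atm) takes the place of electronic energy at B3LYP-D3(BJ)/def2-SVP in the gas phase. Next, treat the low modes after Grimme, and the step has a barrier of 23.6 kcal/mol in free energy (low modes after Grimme, 1 atm) above the separated molecules at ωB97M-V/def2-TZVP//B3LYP-D3(BJ)/def2-SVP in the gas phase. And the standard state? Go over to the concentration scale, and the harmonic treatment brings you to a barrier of 20.6 kcal/mol in free energy (harmonic, 1 M) above the separated molecules at ωB97M-V/def2-TZVP//B3LYP-D3(BJ)/def2-SVP in the gas phase. With the low modes after Grimme on that same standard state, you reach a barrier of 21.7 kcal/mol in free energy (low modes after Grimme, 1 M) above the separated molecules at ωB97M-V/def2-TZVP//B3LYP-D3(BJ)/def2-SVP in the gas phase.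

Now keep the structures and swap the method. Level after level on the same structures (the saddle point and the minima on both sides, from B3LYP-D3(BJ)/def2-SVP), the barrier in electronic energy above the separated molecules in the gas phase reads 5.6 kcal/mol at B3LYP-D3(BJ)/def2-SVP, 9.5 kcal/mol at M06-2X/6-311+G(d,p), 10.6 kcal/mol at M06-2X/def2-TZVP, 11.8 kcal/mol at ωB97X-D/def2-TZVP and 10.8 kcal/mol at ωB97M-V/def2-TZVP. Take the geometry's own level as your reference, and in electronic energy in the gas phase, the change from B3LYP-D3(BJ)/def2-SVP to M06-2X/6-311+G(d,p)//B3LYP-D3(BJ)/def2-SVP raises the barrier, counted from the separated molecules, by 3.9 kcal/mol. Next, in electronic energy in the gas phase, the change from B3LYP-D3(BJ)/def2-SVP to M06-2X/def2-TZVP//B3LYP-D3(BJ)/def2-SVP raises the barrier, counted from the separated molecules, by 5.0 kcal/mol. Likewise, in electronic energy in the gas phase, the change from B3LYP-D3(BJ)/def2-SVP to ωB97X-D/def2-TZVP//B3LYP-D3(BJ)/def2-SVP raises the barrier, counted from the separated molecules, by 6.2 kcal/mol.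

What does a continuum around the molecules do? The barrier, counted from the separated molecules, moves by 0.2 kcal/mol on the way from the gas phase into a conductor-like polarizable continuum model of toluene, at B3LYP-D3(BJ)/def2-SVP, in electronic energy: the two values count as about the same. With the second model of that solvent, the barrier, counted from the separated molecules, moves by 0.8 kcal/mol on the way from the gas phase into the SMD (solvation model based on density) continuum model of toluene, at B3LYP-D3(BJ)/def2-SVP, in electronic energy: the two values count as about the same. Turn to the other solvent, and the barrier, counted from the separated molecules, moves by 0.5 kcal/mol on the way from the gas phase into a conductor-like polarizable continuum model of acetonitrile, at B3LYP-D3(BJ)/def2-SVP, in electronic energy: the two values count as about the same. Its second model completes the set: the barrier, counted from the separated molecules, falls by 1.2 kcal/mol on the way from the gas phase into the SMD (solvation model based on density) continuum model of acetonitrile, at B3LYP-D3(BJ)/def2-SVP, in electronic energy.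

Where does the step lead? The step has a reaction energy that comes to -69.9 kcal/mol in electronic energy between the minima at the two ends of the path at ωB97M-V/def2-TZVP//B3LYP-D3(BJ)/def2-SVP in the gas phase. The same step shows a reaction energy that comes to -68.3 kcal/mol in electronic energy between the minima at the two ends of the path at B3LYP-D3(BJ)/def2-SVP in the gas phase.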